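The question is how high the barrier of the step `C(c1[c:4]([O-:7])c(cc(o1)C)=O)(=O)Nc1ccc2c(oc(cc2C)=O)c1.C[CH2:8][Br:9]>>o1c(cc(C)c2c1cc(cc2)NC(c1oc(C)cc([c:4]1[O:7][CH2:8]C)=O)=O)=O.[Br-:9]` stands and how long O7-C8 and C8-Br9 are at its transition state.

The forecaster could see the structures, the bonds that change, the level and the medium; it could see no number of the calculation. What happens here is an SN2 attack on an alkyl halide by an aryloxide. In the reactants O7 is the anionic oxygen on C4, and C8 is the methylene carbon bonded to Br9. In the products O7-C8 is a new bond and Br9 is bromide.

The forecaster reasoned that O7 was a poor nucleophile for an oxygen anion. It reasoned, mistakenly, that the charge on O7 was spread into the neighbouring ring carbonyl; that carbonyl is cross-conjugated, and the charge spreads instead to the carboxamide and the ring carbon that bears it. The pyranone ring and the carboxamide were expected to withdraw further density. The amide nitrogen-hydrogen group could lie next to O7 and hold it, and that contact would have to weaken partly as O7 gave up density. Both effects should raise the barrier. The methyl branch on C8 was expected to add a penalty. Bromide should be a good leaving group, but the charge would have to move from a widely delocalised anion to a compact one. The forecaster argued that the attraction between the partners would count in the reactant picture, and that the full intrinsic climb would be felt. The free energy cost should exceed the electronic one, because the partners would lose low-frequency motion at the tight transition state. The forecaster inferred from the weak, stabilised nucleophile a transition state somewhat late in bond breaking and fairly loose in bond making.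

Both geometries and energies come from OrbMol v2, which is a neural network potential. The scale is gas-phase free energy (Grimme's treatment of low modes, 298 K, 1 atm), from the complex of both partners, unless noted. In the calculation, this step has a 24.0 kcal/mol barrier. The blind forecast of 21.0 kcal/mol for the barrier came out 3.0 kcal/mol too low. One starting conformer underlies the barrier.

Now the bonds. GFN2-xTB gave the Wiberg bond orders and the charges. The computed structure has a bond order of 0.39 for O7-C8 in the transition state, a bond order of 0.43 for C8-Br9 and a bond order of 1.28 for C4-O7.

For the bond that forms, the computed geometry has O7-C8 measuring 1.93 Å in the transition state. The guess of 1.97 Å for O7-C8 turned out 0.04 Å too long. The finished bond shows O7-C8 measuring 1.45 Å at the path's end.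

On the other side stands the bond that breaks, with C8-Br9 at 1.98 Å in the path's first minimum. The same bond then shows a C8-Br9 length of 2.59 Å in the transition state. The forecast of 2.35 Å for C8-Br9 turned out 0.24 Å too short. The potential was built to copy ωB97M-V in def2-TZVPD.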